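Which bonds are made and broken in `O=[C:5]([CH:6]=[N+:7]=[N-:9])[CH2:8]c1ccco1>>[N:9]#[N:7].O=[C:5]=[CH:6][CH2:8]c1ccco1`, and what sits at the reacting atoms?

The step drawn here, read from left to right, is a Wolff rearrangement.

C8-C6 forms, while C8-C5 and C6-N7 break: one bond is made and two are lost. The reactant is a diazo ketone. C5 is its carbonyl carbon, double-bonded to oxygen and single-bonded to C6 and C8. C6 bears one hydrogen and is drawn doubly bonded to N7, which carries the formal positive charge; the terminal N9 carries the formal negative charge. C8 is a methylene carbon whose remaining substituent is a furan ring, five-membered with one oxygen, attached through the ring carbon next to that oxygen. The methylene carbon C8 passes from C5 to C6. C5-C6 rises to a double bond, and in the product ketene C5 is double-bonded to both its oxygen and C6. C6 in that ketene carries its hydrogen and C8. N7 and N9 leave as dinitrogen, in which N7-N9 is a triple bond, drawn double in the reactant.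

Every barrier here is an electronic energy at B3LYP-D3(BJ)/def2-SVP; a solvent model enters by single points alone, on the geometries optimised in the gas phase; a barrier is counted from the reactant at its lowest located minimum. For this step the calculation gives a barrier of 43.4 kcal/mol in a conductor-like polarizable continuum model of acetonitrile and of 43.8 kcal/mol in the SMD (solvation model based on density) continuum model of acetonitrile, and the shift is +0.4 kcal/mol. With 110 steps of this class counted, eight of ten shifts lie from +0.3 kcal/mol to +0.8 kcal/mol, around a median of +0.6 kcal/mol; this step belongs to those counted and lies within that span. With a further step of the class in view, the barrier in the SMD model of acetonitrile is estimated as the one in the conductor-like model of acetonitrile plus 0.6 kcal/mol, in most cases within 0.3 kcal/mol, the farthest that the span runs from its median; what the margin covers is the shift's spread among the counted steps, not a model's error. For the step at hand, 43.4 kcal/mol plus 0.6 kcal/mol gives 44.0 kcal/mol; in the SMD model of acetonitrile the calculation finds 43.8 kcal/mol, and that leaves 0.2 kcal/mol, inside the margin; with nothing added the gap would be 0.4 kcal/mol.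

How often such an estimate holds was counted on some computed cases of the class; for further cases it may hold less often.

On the same geometries the more reliable ωB97M-V/def2-TZVP puts this step's gas-phase barrier 8.0 kcal/mol lower than B3LYP-D3(BJ)/def2-SVP does.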